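What happens to the atoms in `CS[C:6](=[S:5])[O:3][CH2:4][CH2:2]N(C)C(C)=O>>CS[C:6]([SH:5])=[O:3].CC(=O)N(C)[CH:2]=[CH2:4]`, and how high is the barrier of that step?

The ring of atoms in which the bonds change has six members at the saddle point: H2, C2, C4, O3, C6 and S5, in that order around the ring, with H2 standing between S5 and C2. As drawn, from left to right, this step is a Chugaev elimination.

Start from the reactant, `CS[C:6](=[S:5])[O:3][CH2:4][CH2:2]N(C)C(C)=O`, which is one open-chain molecule. C6 carries three substituents: S5 by a double bond, O3 by a single bond, and a methylsulfanyl group, whose bonds stay as drawn. O3 links C6 to a two-carbon chain. C4 is the methylene carbon bonded to O3, and C2 is the methylene carbon next to it. C2 bears H2, a second hydrogen and an amide nitrogen. That nitrogen also carries a methyl group and an acetyl group, and none of its bonds changes.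

Six bonds change in this one step. The H2-C2 bond breaks and the H2-S5 bond forms. The C4-O3 bond breaks as well, and this cut divides the molecule in two. The C2-C4 bond rises to a double bond. The O3-C6 bond rises to a double bond, and the C6-S5 bond drops to a single bond.

Two molecules result: `CS[C:6](=[O:3])[SH:5]`, where S5 now bears the former H2 and O3 is a carbonyl oxygen, and `[CH2:4]=[CH:2]N(C)C(C)=O`, where the new double bond joins C2, which bears the amide nitrogen, to a terminal methylene carbon, C4.

B3LYP-D3(BJ)/def2-SVP, gas phase, for energies, geometries and harmonic frequencies alike; in this class one molecule passes through the saddle point, and both barriers count from the reactant at its lowest located minimum. Zero-point energy is what a molecule's vibrations keep at absolute zero; a barrier takes in its change from starting point to saddle point. This reaction's barrier: 42.1 kcal/mol in electronic energy, 37.1 kcal/mol with zero-point energy; the correction is -5.0 kcal/mol. Over 109 counted reactions of the class: a median of -4.5 kcal/mol, -5.2 kcal/mol to -3.6 kcal/mol for four in five. What to try on a further reaction of the class: take off 4.5 kcal/mol, allow a margin of 0.9 kcal/mol; at least four cases in five stayed inside that. 42.1 kcal/mol less 4.5 kcal/mol leaves 37.6 kcal/mol; computed: 37.1 kcal/mol; the gap, 0.5 kcal/mol, lies inside the margin.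

How often such an estimate holds was counted on some computed cases of the class; for further cases it may hold less often.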